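What is bonded to what in this ring, and which bonds change when it comes apart?

Start with the groups on the atoms that react, in `N#CC[C@H:4]1[CH2:5][O:6][C:9]1=O>>N#CC[CH:4]=[CH2:5].O=[C:9]=[O:6]`: C4 carries a cyanomethyl group and one hydrogen, C5 is a methylene carbon bound to O6, and C9 bears the carbonyl oxygen. As drawn, from left to right, this step is a loss of carbon dioxide from a beta-lactone ([2+2] cycloreversion to an alkene). The left side is one molecule, `N#CC[C@H:4]1[CH2:5][O:6][C:9]1=O`, a four-membered ring of C4, C5, O6 and C9, with C4 drawn as a stereocentre. The right side is two molecules: `[CH2:5]=[CH:4]CC#N`, a nitrile with a terminal alkene at the end of its chain, and `O=[C:9]=[O:6]`, carbon dioxide. C4-C9 and C5-O6 are lost, so the ring opens at two opposite sides. C4-C5 rises to a double bond, and O6-C9 rises to a double bond. No atom takes a new partner: each new double bond joins two atoms already bonded in the ring. C4 ends as an alkene carbon and is no stereocentre on the right, and C9 ends with two oxygens, O6 and the former carbonyl oxygen.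

The comparison is of electronic energies in the gas phase; by reaction energy is meant the difference between the separate, relaxed molecules of the two sides; both levels are run on one set of geometries, from B3LYP-D3(BJ)/def2-SVP. This step's reaction energy is -12.7 kcal/mol at M06-2X/def2-TZVP and -11.7 kcal/mol at ωB97M-V/def2-TZVP, a shift of +1.0 kcal/mol. Over 172 counted steps of this class, the median shift is +1.9 kcal/mol and eight of ten fall between +1.2 kcal/mol and +2.3 kcal/mol; this step, one of those counted, lies under that span. For a further step of this class, the class's rule gives that step's reaction energy at ωB97M-V/def2-TZVP as the one at M06-2X/def2-TZVP plus 1.9 kcal/mol, give or take 0.7 kcal/mol, that span's farthest reach from its median; that margin is on the change of level alone. On this step: -12.7 kcal/mol plus 1.9 kcal/mol gives -10.8 kcal/mol; at ωB97M-V/def2-TZVP the calculation gives -11.7 kcal/mol, a gap of 0.9 kcal/mol, outside the margin.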